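`[H]/N=[C:1](\C)[CH:4](C(=C)O)/[C-:2]=[O+:7]/[H]`

C2-C1 to make and C1-C4 to break: you read both off `[H]/N=[C:1](\C)[CH:4](C(=C)O)/[C-:2]=[O+:7]/[H]>>[H]/N=[C:1](C)/[C:2]([OH:7])=[CH:4]\C(=C)O`. A carbon-carbon bond forms, a carbon-carbon bond breaks, a carbon-carbon single bond becomes a double bond and a carbon-oxygen double bond becomes a single bond: this step and the other members of its class, steps that start from one molecule, taken from a public data set and computed anew, share this pattern of bonds. The class takes in which changing bonds share an atom and leaves out all else in a structure; in size the members go up to 10 non-hydrogen atoms.

What do you have at the start? The reactant is an open-chain molecule built round C4, which carries one hydrogen and three carbon neighbours: C1, C2 and a vinyl carbon bearing a hydroxy group and a methylene end. C1 is an imine carbon: it bears a methyl group and a double bond to a nitrogen with one hydrogen. And C2? It has no hydrogen and is drawn with a formal negative charge; its double bond goes to O7, which bears one hydrogen and a formal positive charge. Which group shifts? You take C1, with its methyl group and its imine nitrogen, from C4 over to the neighbouring C2. C2-C1 forms and C1-C4 breaks. At the saddle point C1, C2 and C4 make up a three-membered ring, and O7 lies outside it. C2-O7 drops to a single bond, and C2-C4 rises to a double bond. In the product C2 bears C1, C4 and O7 as a hydroxy group, C4 bears its hydrogen and the hydroxy-bearing vinyl carbon, and the formal charges are gone.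

On geometries from B3LYP-D3(BJ)/def2-SVP throughout: electronic energies in the gas phase, with barriers from the minimum at the reactant end of the path. +2.9 kcal/mol: by so much this step's barrier moves from B3LYP-D3(BJ)/def2-SVP, 23.0 kcal/mol, to ωB97M-V/def2-TZVP, 25.9 kcal/mol. Of its class 62 steps are computed alike: for them that move has a median of +2.4 kcal/mol, and eight of ten lie between +0.4 kcal/mol and +3.7 kcal/mol: this step lies inside that span. Add the class's median to a barrier at B3LYP-D3(BJ)/def2-SVP: in eight of ten or more of these steps the sum lay within 2.0 kcal/mol of the barrier at ωB97M-V/def2-TZVP; on a next step of the class allow for as much. Two distances for this step: 2.9 kcal/mol between its barriers at B3LYP-D3(BJ)/def2-SVP and at ωB97M-V/def2-TZVP as they stand, 0.5 kcal/mol once the median is added (25.4 kcal/mol): the latter is within the allowance. This step is itself among the 62 steps counted.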